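`COc1ccc(/[CH:7]=[N+:1](/C)[O-:9])cc1.C[C:2]#[CH:6]`

Two bonds have to be made in this reaction: C7-C6 forms and O9-C2 forms. No bond of the drawn structures is broken outright. The partners are `COc1ccc(/[CH:7]=[N+:1](/C)[O-:9])cc1` and `C[C:2]#[CH:6]`, and the product is `COc1ccc([C@@H:7]2[N:1](C)[O:9][C:2](C)=[CH:6]2)cc1`. In the partner with the phenyl ring C7 is a carbon that carries one hydrogen and the methoxy-substituted phenyl ring, and it is drawn with a double bond to N1. N1 bears a methyl group and a formal positive charge, and its neighbour O9 bears the formal negative charge. In the other partner C2 carries the methyl group and C6 carries the hydrogen, and the two are drawn with a triple bond. C7, N1 and O9 make a chain of three atoms, C2 and C6 a chain of two, so joining both ends closes a ring of five atoms. In that ring C7-N1 drops to a single bond, C6-C2 is left as a double bond, the formal charges on N1 and O9 are gone, and C7 has become a stereocentre with four different neighbours. The methyl-bearing C2 ends up next to O9, and the hydrogen-bearing C6 ends up next to C7.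

The drawn structures leave several things open. Does the ring close through an intermediate or in one passage? Where on the way does the transition state lie? How high is the climb to it? How far has each of the two new bonds come at a given place on the path?

To speak of distances and of bond formation a convention is needed: the charges are IAO charges and the bond orders are of Wiberg's kind, in the IAO basis. For the energies, energies are given in electronic energy at B3LYP-D3(BJ)/def2-SVP in the gas phase, unless something else is named, and a barrier is counted from the complex of the two partners. On the number of stages the calculation finds that the path has a single stage.

The path is now followed from the reactant end, with attention on the two gaps that the new bonds have to bridge, the one between C7 and C6 and the one between O9 and C2. In the calculation, 4% into the stretch of the path in which the bonds change, the electronic energy at B3LYP-D3(BJ)/def2-SVP in the gas phase stands at 10.6 kcal/mol above the complex of the two partners; C7-C6 is 2.60 Å long (bond order 0.06), O9-C2 is 2.48 Å long (0.06).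

The next thing to look for is the top of the energy profile. The calculation places it as follows: the transition state comes at 40% of the stretch of the path in which the bonds change, and judged by how far the bond changes have come, the transition state is early. The climb comes out as a barrier of 20.6 kcal/mol in electronic energy above the complex of the two partners at B3LYP-D3(BJ)/def2-SVP in the gas phase. On the same geometries the second method gives a barrier of 22.6 kcal/mol in electronic energy above the complex of the two partners at ωB97M-V/def2-TZVP//B3LYP-D3(BJ)/def2-SVP in the gas phase.

How far along does each new bond reach the midpoint of its change? According to the calculation, C7-C6 is half changed at 50% of the stretch of the path in which the bonds change, and O9-C2 is half changed at 56% of that stretch.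

What remains is the product end of the stretch, where the same two contacts are read again, now as members of the five-membered ring. There the calculation shows that 96% into the stretch of the path in which the bonds change, the electronic energy at B3LYP-D3(BJ)/def2-SVP in the gas phase stands at -25.2 kcal/mol above the complex of the two partners; C7-C6 is 1.59 Å long (bond order 0.94), O9-C2 is 1.47 Å long (0.95).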